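`C[C@H:4]([C:6]#N)[C@H:2](O)[CH:8]=O`

Two bonds have to break, C2-C8 and C4-C6, and one new bond, C8-C6, forms; between the drawn structures C2-C4 rises to a double bond. In the reactant `C[C@H:4]([C:6]#N)[C@H:2](O)[CH:8]=O` the formyl carbon C8 hangs on C2 and the cyano carbon C6 on the neighbouring C4. In the products `C/C=C/O` and `N#CC=O` these two carbons are joined to each other. The four reacting atoms form a ring of four at the saddle point. The second member, `C[C@H:4]([C:6]#N)[C@H:2](N)[CH:8]=O`, carries an amino group on C2 where the other member carries a hydroxy group, and nothing else is altered. The varied group therefore sits directly on an atom that gives up one bond, next to C4 and C8, and one atom further from C6. What does the exchange do to the barrier? Which of the three bonds differs between the two saddle points, and where does each step come out in energy? For the energies, barriers are counted from the reactant as the data set optimised it on its own; unless something else is named they are given in electronic energy, in the gas phase, at B3LYP-D3/TZVP. The energies are the RGD1 data set's own, at B3LYP-D3/TZVP; the set assigned each saddle point to its reaction with a trained classifier and reports no path followed from any of them at a DFT level; bond orders and charges are ours, at B3LYP-D3(BJ)/def2-SVP on the data set's geometries. For the two climbs the calculation gives a plain result: the barrier in electronic energy at B3LYP-D3/TZVP in the gas phase (above the reactant as the data set optimised it on its own) of the hydroxy member and that of the amino member lie 0.8 kcal/mol apart, which counts as about the same. How far a bond has come needs a definition: the bond orders are of Wiberg's kind, in the IAO basis, at B3LYP-D3(BJ)/def2-SVP on the data set's geometries. The varied group stands on C2. The bond to ask about at once is C2-C8, for which the calculation gives that the share of its change in bond order that C2-C8 has made at the transition state of the amino member, 38%, is larger than that at the transition state of the hydroxy member, 27%, and in length C2-C8 at the transition state of the hydroxy member, 1.69 Å, is shorter than that bond at the transition state of the amino member, 1.78 Å. The formyl carbon released from C2 is the one that binds the cyano carbon. For C8-C6, the calculation gives that the share of its change in bond order that C8-C6 has made at the transition state of the hydroxy member, 59%, is larger than that at the transition state of the amino member, 45%, and C8-C6 at the transition state of the amino member, 1.96 Å, is longer than that bond at the transition state of the hydroxy member, 1.78 Å. There remains C4-C6, the breaking bond at the carbon next to the varied position. Here the calculation gives that the share of its change in bond order that C4-C6 has made at the transition state of the amino member, 78%, and that at the transition state of the hydroxy member, 73%, are about the same, while C4-C6 at the transition state of the amino member, 2.22 Å, is longer than that bond at the transition state of the hydroxy member, 2.13 Å. Within each saddle point the bonds can be set against one another. According to the calculation, at the transition state of the hydroxy member, C2-C8 is less advanced than C4-C6, and at the transition state of the hydroxy member, C8-C6 is further along than C2-C8. With the amino group in place, the calculation gives that at the transition state of the amino member, C2-C8 is less advanced than C4-C6, and at the transition state of the amino member, C8-C6 is less advanced than C4-C6. As to position, the calculation gives that the transition state is central in both members. For the product side, with the enol or the enamine beside formyl cyanide, the calculation gives that the reaction energy in electronic energy at B3LYP-D3/TZVP in the gas phase (between the molecules of the two sides, each as the data set optimised it on its own) for the amino member, 29.0 kcal/mol, is lower than that for the hydroxy member, 32.2 kcal/mol.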